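`CC(=O)[N-:9][N+:7](C)=[CH2:2].N#CC[C:4]#[CH:5]>>CC(=O)[N:9]1[N:7](C)[CH2:2][C:4](CC#N)=[CH:5]1`

`CC(=O)[N-:9][N+:7](C)=[CH2:2].Brc1ccc([C:4]#[CH:5])cc1>>CC(=O)[N:9]1[N:7](C)[CH2:2][C:4](c2ccc(Br)cc2)=[CH:5]1`

One class holds both reactions shown: taken from left to right as drawn, either one is a 1,3-dipolar cycloaddition of an azomethine imine to an alkyne.

One thing differs between the two drawings: the group on C4, which is cyanomethyl in the cyanomethyl member and 4-bromophenyl in the 4-bromophenyl member. The left-hand side of each reaction holds the same azomethine imine and a terminal alkyne. In the azomethine imine, N7 carries a methyl group and a formal positive charge and is double-bonded to the methylene carbon C2; N9, bonded to N7, carries an acetyl group and a formal negative charge. In the alkyne, C4 and C5 share the triple bond; C5 bears a hydrogen, C4 the group that varies. The right-hand side of each reaction is a single molecule with a five-membered ring, running N9, N7, C2, C4, C5 and back to N9, and it has no formal charges. Two bonds form in both reactions: C2-C4 and N9-C5. C2-N7 drops to a single bond, and C4-C5 drops from a triple to a double bond. The changed group sits directly on C4, an atom whose bonds change, on both sides: on an alkyne carbon at the left, on a ring carbon at the right. In the cyanomethyl member a methylene carbon links C4 to the cyano group. In the 4-bromophenyl member a benzene ring carbon is bonded to C4, and the bromine stands para to that carbon.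

Either member's reaction energy is a difference between the separate, relaxed molecules of the two sides: right-hand side less left-hand side; neither the level nor the medium changes: each number is a reaction energy at B3LYP-D3(BJ)/def2-SVP in the gas phase; which member has the lower, that is the more negative, reaction energy is said only for differences above 1.0 kcal/mol; the structures of reactants and products were optimised once, at B3LYP-D3(BJ)/def2-SVP, and their harmonic frequencies come from that level too; a molecule's zero-point-corrected energy takes in, beside the electronic energy, the energy that its harmonic vibrations keep at absolute zero.

In electronic energy, -67.9 kcal/mol is computed as the reaction energy of the cyanomethyl member, -66.3 kcal/mol as that of the 4-bromophenyl member; the two differ by 1.6 kcal/mol, with the cyanomethyl member the lower.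

The reaction energies in the zero-point-corrected energy are -63.4 kcal/mol (the cyanomethyl member) and -61.9 kcal/mol (the 4-bromophenyl member): the cyanomethyl member is lower in reaction energy by 1.5 kcal/mol.

Subtracting the cyanomethyl member's reaction energy from the 4-bromophenyl member's gives the energy of a formal exchange: the 4-bromophenyl member's reaction forwards, the cyanomethyl member's backwards.

As the kind of energy changes, the cyanomethyl member's reaction energy shifts by +4.5 kcal/mol, the 4-bromophenyl member's by +4.4 kcal/mol; the difference was +1.6 kcal/mol and becomes +1.5 kcal/mol: a change of 0.1 kcal/mol.

In this class, where 263 pairs of 257 reactions are counted, one reaction energy shifts by 4.4 kcal/mol and a pair's difference by 0.1 kcal/mol (median sizes); in eight pairs out of ten the difference changes by 0.3 kcal/mol at most; for the 197 pairs that can be ranked in electronic energy, the ranking in the zero-point-corrected energy is the same in 194, reversed in none and too close to call in 3; this pair was itself counted for the class.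

If a pair is a new one of this class, take the difference in the zero-point-corrected energy to be its value in electronic energy: within 0.3 kcal/mol of that value eight times out of ten; of the 197 ranked pairs the ranking survives in 194; for a single reaction energy the median shift is 4.4 kcal/mol: at least twice a difference's 0.1 kcal/mol; whether the harmonic treatment is right in itself, these counts do not say.

In this pair the difference changes by 0.1 kcal/mol, within the rule's 0.3 kcal/mol; the ranking is the same both times: the cyanomethyl member lies lower in electronic energy and in the zero-point-corrected energy.

How often such an estimate holds was counted on some computed cases of the class; for further cases it may hold less often.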